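Take this step and list the bonds you have to account for: `CCC[N@@H+:4](CCCNC1=NCCN1)[C@:8](Oc1ccccc1)(OC(C)(C)C)[O-:11].[c:5]1(cccc[nH:3]1)=[O:1]>>[C@@:8](Oc1ccccc1)(OC(C)(C)C)([OH:11])[N:4](CCC)CCCNC1=NCCN1.[c:5]1([OH:1])cccc[n:3]1`. Two bonds have to form, O11-H3 and H4-O1, and two have to break, N4-H4 and N3-H3. As drawn, the step is a proton relay by way of 2-pyridone which converts a zwitterionic tetrahedral adduct into the neutral form.

What sits on the reacting atoms? In the substrate, N4 carries a formal positive charge and bears H4, a propyl group, a second three-carbon chain and C8. Next to it, C8 bears O11, which carries a formal negative charge, along with a phenoxy group and a tert-butoxy group. In the pyridone, H3 sits on N3, and O1 is drawn with a double bond to C5. Read the two sides against each other and you see what the pyridone does: H3 goes from N3 to O11, and H4 goes from N4 to O1.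

How long are the two bonds that have to break? The computed structure shows an N4-H4 length of 1.04 Å at the reactant end of the path and N3-H3 measuring 1.05 Å at the reactant end of the path. And the two that have to form? On the other side of the step you find O11-H3 of length 1.00 Å at the product end and H4-O1 measuring 1.00 Å at the product end.

Now the saddle point. Does H3 sit nearer N3 or O11? Does H4 sit nearer N4 or O1? You read O11-H3 at 1.05 Å and H4-O1 at 1.35 Å and N4-H4 at 1.18 Å and N3-H3 at 1.56 Å in the transition state.

For the next question, GFN2-xTB yielded the bond orders, of Wiberg's kind. What do the bond orders say about each hydrogen? Around H3 you find O11-H3 with a bond order of 0.67 at the saddle point and N3-H3 with a bond order of 0.18. Around H4 you find H4-O1 with a bond order of 0.31 and N4-H4 with a bond order of 0.57. Beside these four bonds to hydrogen stand C8-O11 with a bond order of 1.08 and O1-C5 with a bond order of 1.32.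

How high is the saddle point, and where does the step come out? A neural network potential named OrbMol v2 gave energies and geometries. For the energies, values are gas-phase free energy (low modes after Grimme, at 298 K and 1 atm), measured from the starting minimum, if nothing else is said; in that minimum the molecules form one complex. In the calculation the step has a 4.3 kcal/mol barrier. For the whole step the computation gives a 2.3 kcal/mol reaction energy between the path's two minima, with the products together as one complex. The path was traced from one initial conformer. The potential aims to copy ωB97M-V/def2-TZVPD. The energy of the saddle point was lowered by three tenths of a kcal/mol, to match DFT on steps of this kind.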